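`N#Cc1cccc([C:4](=[O:3])[SiH3:6])c1`

If we swap only the ring on C4, what happens to the barrier? Let us put the first reaction on the board: `N#Cc1cccc([C:4](=[O:3])[SiH3:6])c1>>N#Cc1cccc([C:4][O:3][SiH3:6])c1`. Read the left side with us. C4 carries three partners: the 3-cyanophenyl ring, O3 by a double bond, and Si6 with its three hydrogens. Now the right side. Si6-O3 forms, Si6-C4 breaks, and C4-O3 drops to a single bond. C4 holds two bonds on the right, one to the ring and one to O3.

Now the second drawing: `c1coc([C:4](=[O:3])[SiH3:6])n1>>c1coc([C:4][O:3][SiH3:6])n1`. The same atoms take part, and the one change is the ring, now the oxazol-2-yl group, joined to C4 through the ring carbon that lies between its oxygen and its nitrogen. The change stands directly on C4, an atom that loses its bond to Si6, and one atom away from O3. Does the barrier move at all, and in which direction? Does the bond at C4 respond to the swap, or the bond at O3, or both? Does the step end in a different place?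

We need energies now. Unless something else is named, an energy here is an electronic energy at ωB97M-V/def2-TZVP on geometries from B3LYP-D3(BJ)/def2-SVP in the gas phase, and a barrier is counted from the reactant at its lowest located minimum. For this swap of the group on C4, from the oxazol-2-yl member to the 3-cyanophenyl member the barrier in electronic energy above the reactant at its lowest located minimum at ωB97M-V/def2-TZVP//B3LYP-D3(BJ)/def2-SVP in the gas phase goes down by 4.4 kcal/mol, from 33.5 kcal/mol to 29.1 kcal/mol.

Now we look at the two saddle points, one bond at a time. The ring stands on C4. We begin with the breaking bond at that atom, Si6-C4. How long is it at each saddle point? Si6-C4 at the transition state of the oxazol-2-yl member, 2.01 Å, is shorter than that bond at the transition state of the 3-cyanophenyl member, 2.05 Å. Bond orders come in here, and the bond orders are of Wiberg's kind, in the IAO basis, at B3LYP-D3(BJ)/def2-SVP. How much of its change has Si6-C4 made at each saddle point? The share of its change in bond order that Si6-C4 has made at the transition state of the oxazol-2-yl member, 43%, is smaller than that at the transition state of the 3-cyanophenyl member, 49%.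

Then we step across to O3, bonded to C4, where the new bond Si6-O3 forms. What length does it show? Si6-O3 at the transition state of the oxazol-2-yl member, 1.86 Å, and that bond at the transition state of the 3-cyanophenyl member, 1.83 Å, are about the same. And its bond order? The share of its change in bond order that Si6-O3 has made at the transition state of the oxazol-2-yl member, 55%, is smaller than that at the transition state of the 3-cyanophenyl member, 62%.

Stepping back from the two bonds, where does each saddle point stand along the path? The transition state is central in both members. We walk on to the right-hand side of the drawings, where C4 holds its two bonds. Where does each member end up? The reaction energy in electronic energy between the separate, relaxed molecules of the two sides at ωB97M-V/def2-TZVP//B3LYP-D3(BJ)/def2-SVP in the gas phase for the 3-cyanophenyl member, 26.1 kcal/mol, is lower than that for the oxazol-2-yl member, 28.7 kcal/mol.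

Last, we turn back to the barrier and read it from the method that gave us the geometries: the barrier in electronic energy above the reactant at its lowest located minimum at B3LYP-D3(BJ)/def2-SVP in the gas phase for the 3-cyanophenyl member, 35.8 kcal/mol, is lower than that for the oxazol-2-yl member, 39.4 kcal/mol.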